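`CN(C)C(=O)[CH:5]=[N+:8]=[N-:9].COC[C:2]#[CH:1]>>COC[C:2]1=[CH:1][C@H:5](C(=O)N(C)C)[N:8]=[N:9]1`

`CN(C)C(=O)[CH:5]=[N+:8]=[N-:9].C1CC1[C:2]#[CH:1]>>CN(C)C(=O)[C@H:5]1[N:8]=[N:9][C:2](C2CC2)=[CH:1]1`

Each of the two reactions drawn here, read from left to right, is a 1,3-dipolar cycloaddition of a diazo compound to an alkyne.

Both the methoxymethyl member and the cyclopropyl member start from the same diazo compound, in which a dimethylamide group and one hydrogen sit on the diazo carbon C5, bonded to the central nitrogen N8, which in turn carries the terminal nitrogen N9. The partner in each member is a terminal alkyne, with hydrogen on C1 and a substituent on C2. In both reactions two bonds form: C5-C1 and N9-C2. The triple bond C1-C2 becomes a double bond, and C5-N8 drops to a single bond. No atom leaves either molecule. The one group that differs is the substituent on C2, an atom that gains a bond. In the methoxymethyl member it is a methylene carbon carrying a methoxy group; in the cyclopropyl member it is a three-membered carbon ring, attached through one of its ring carbons. Each product is a five-membered ring of C2, C1, C5, N8 and N9, with N8 and N9 joined by a double bond. C5 keeps the dimethylamide group and its hydrogen.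

Every barrier below is an electronic energy in the gas phase; no lower barrier is named where the two lie within 1.0 kcal/mol; both members' barriers are counted from the separated molecules; no structure is optimised anew for either level: the geometries are those of B3LYP-D3(BJ)/def2-SVP. At B3LYP-D3(BJ)/def2-SVP one finds a barrier of 14.0 kcal/mol for the methoxymethyl member and of 16.1 kcal/mol for the cyclopropyl member: the methoxymethyl member has the lower barrier, by 2.1 kcal/mol. The barriers at ωB97M-V/def2-TZVP are 18.8 kcal/mol for the methoxymethyl member and 20.7 kcal/mol for the cyclopropyl member, a gap of 1.9 kcal/mol with the methoxymethyl member as the lower. Going from B3LYP-D3(BJ)/def2-SVP to ωB97M-V/def2-TZVP, the barrier of the methoxymethyl member moves by +4.8 kcal/mol, that of the cyclopropyl member by +4.6 kcal/mol; taken as the cyclopropyl member's barrier less the methoxymethyl member's, the gap is +2.1 kcal/mol at B3LYP-D3(BJ)/def2-SVP and +1.9 kcal/mol at ωB97M-V/def2-TZVP, a move of 0.2 kcal/mol. With 327 pairs of 313 reactions of this class counted, barriers move by 3.5 kcal/mol in the median, gaps by 0.4 kcal/mol, each taken without its sign; in eight of ten pairs the gap moves by 1.1 kcal/mol at most; the order that is called at B3LYP-D3(BJ)/def2-SVP, in 226 pairs, stands at ωB97M-V/def2-TZVP in 209, is turned round in 4 and is too close to call in 13; the count takes in this pair too. For a further pair of this class, the gap at B3LYP-D3(BJ)/def2-SVP stands for the gap at ωB97M-V/def2-TZVP, give or take 1.1 kcal/mol in eight cases of ten; against a gap's 0.4 kcal/mol, a barrier's own median move is 3.5 kcal/mol: twice as much or more; how true either level is lies outside these numbers. With 0.2 kcal/mol, the move of this pair's gap lies within the allowance of 1.1 kcal/mol; the pair's order holds: the methoxymethyl member has the lower barrier at B3LYP-D3(BJ)/def2-SVP and at ωB97M-V/def2-TZVP.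

How often such an estimate holds was counted on some computed cases of the class; for further cases it may hold less often.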